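`C[C:9](=[CH2:8])[CH-:5][N+:3]#[C:6]C(F)F>>C[C:9]1=[CH:5][N:3]=[C:6](C(F)F)[CH2:8]1`

`COC(=O)c1ccc([C:6]#[N+:3][CH-:5][C:9](C)=[CH2:8])cc1>>COC(=O)c1ccc([C:6]2=[N:3][CH:5]=[C:9](C)[CH2:8]2)cc1`

The two reactions drawn here belong to one class: read from left to right, each is a 1,5-electrocyclisation of a C-vinyl nitrile ylide.

In the difluoromethyl member and the 4-(methoxycarbonyl)phenyl member alike, the reacting skeleton is a five-atom chain running C8, C9, C5, N3, C6. C8 is a terminal methylene carbon joined by a double bond to C9, and C9 carries a methyl group. C5 is a carbon with one hydrogen and a formal negative charge, bonded to C9 and to N3. N3 has a formal positive charge and a triple bond to C6. The two ends of this chain, C8 and C6, meet: the new bond C6-C8 forms, and no bond breaks. In the same step, C5-C9 rises to a double bond and C9-C8 drops to a single bond, while the triple bond at N3 is drawn as a double bond in the product. The one group that is changed sits on C6, an atom that gains a bond. In the difluoromethyl member it is a carbon with one hydrogen and two fluorine atoms; in the 4-(methoxycarbonyl)phenyl member it is a benzene ring attached through one ring carbon, with a methyl ester at the para position. Each product is a neutral five-membered ring with one nitrogen atom and two double bonds. In it, C8 is a methylene carbon between C6 and C9, and the varied group stays on C6, now doubly bonded to N3.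

Two barriers that lie 1.0 kcal/mol or less apart count as too close to call; for either member a barrier is the height above the reactant at its lowest located minimum; all barriers here are electronic energies in the gas phase; the energies at both levels rest on the geometries optimised at B3LYP-D3(BJ)/def2-SVP.

For the difluoromethyl member the barrier at B3LYP-D3(BJ)/def2-SVP is 13.8 kcal/mol, for the 4-(methoxycarbonyl)phenyl member it is 12.6 kcal/mol; between the two lies a gap of 1.2 kcal/mol, the 4-(methoxycarbonyl)phenyl member being the lower.

At ωB97M-V/def2-TZVP, the difluoromethyl member has a barrier of 12.1 kcal/mol and the 4-(methoxycarbonyl)phenyl member one of 10.4 kcal/mol: the 4-(methoxycarbonyl)phenyl member has the lower barrier, by 1.7 kcal/mol.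

The barriers move by -1.7 kcal/mol for the difluoromethyl member and by -2.2 kcal/mol for the 4-(methoxycarbonyl)phenyl member between B3LYP-D3(BJ)/def2-SVP and ωB97M-V/def2-TZVP; taken as the 4-(methoxycarbonyl)phenyl member's barrier less the difluoromethyl member's, the gap is -1.2 kcal/mol at B3LYP-D3(BJ)/def2-SVP and -1.7 kcal/mol at ωB97M-V/def2-TZVP, a move of 0.5 kcal/mol.

Over 112 counted pairs, made of 98 reactions of this class, barriers move by 2.3 kcal/mol in the median, gaps by 0.4 kcal/mol, each taken without its sign; in eight of ten pairs the gap moves by 0.8 kcal/mol at most; among the 57 pairs with a called gap at B3LYP-D3(BJ)/def2-SVP the order is the same at ωB97M-V/def2-TZVP for 44, the other way round for none and too close to call for 13; this pair is one of those counted.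

For a further pair of this class, the gap at ωB97M-V/def2-TZVP is usually found within 0.8 kcal/mol of the gap at B3LYP-D3(BJ)/def2-SVP; a single barrier is another matter: its median move, 2.3 kcal/mol, is at least twice the gap's, 0.4 kcal/mol; what is counted is what the change of level does to a pair's gap, not the error of either level.

Worked on this pair: a move of 0.5 kcal/mol, within the allowance of 0.8 kcal/mol; and the order stands: the lower barrier is the 4-(methoxycarbonyl)phenyl member's at B3LYP-D3(BJ)/def2-SVP and at ωB97M-V/def2-TZVP.

How often such an estimate holds was counted on some computed cases of the class; for further cases it may hold less often.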